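I start with what sits where. The azide is `N#Cc1ccc([N:7]=[N+:8]=[N-:3])cc1`. N7 carries the cyanophenyl ring. N8 stands in the middle of the chain. N3 is the bare end, with nothing on it. The ring holds a cyano group of its own, para to N7. The partner is `N#C[C:2](C#N)=[CH2:5]`. C2 carries two cyano groups. C5 is a bare methylene end. A double bond joins the two carbons.

Now I count ends. The azide offers N7 and N3. The alkene offers C2 and C5. Each end must find one partner, so there are two pairings and no third.

One pairing: `N#Cc1ccc([N:7]=[N+:8]=[N-:3])cc1.N#C[C:2](C#N)=[CH2:5]>>N#Cc1ccc([N:7]2[N:8]=[N:3][C:2](C#N)(C#N)[CH2:5]2)cc1`. Here N7-C5 forms and N3-C2 forms. The carbon with the cyano groups lands on the terminal nitrogen. I call this the substituted carbon at terminal nitrogen path.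

The other pairing: `N#Cc1ccc([N:7]=[N+:8]=[N-:3])cc1.N#C[C:2](C#N)=[CH2:5]>>N#Cc1ccc([N:7]2[N:8]=[N:3][CH2:5][C:2]2(C#N)C#N)cc1`. Here N7-C2 forms and N3-C5 forms. The same carbon now lands on the nitrogen that holds the ring. That is the substituted carbon at substituted nitrogen path.

In both, C2-C5 and N7-N8 drop to single bonds. Each product holds a ring of five atoms. The three nitrogens stand in a row in that ring, and the two carbons complete it.

Which pairing should a reader of the drawing pick? The forecaster reasoned that the two cyano groups would polarise the double bond. It reasoned that C5 would be the electrophilic carbon. The forecaster mistook N3 for the nucleophilic end, which in an azide is the substituted nitrogen, N7. From that mistaken premise it argued that the decisive new bond would run from N3 to C5. The forecaster pictured negative charge that would gather on C2. It pictured positive character that would sit on N7, where the ring could spread it. On the same premise, the forecaster judged that the reverse pairing would place neither partial charge well. The forecaster expected that the substituted carbon at substituted nitrogen path would have the lower barrier. It guessed a margin typical of a clear electronic preference.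

The level is ωB97M-V/def2-TZVP//B3LYP-D3(BJ)/def2-SVP in the gas phase, the energies are given in electronic energy and a barrier is counted from the separated molecules, unless something else is named. Now the two barriers: the blind forecast that the substituted carbon at substituted nitrogen path would have the lower barrier does not hold: the barrier in electronic energy above the separated molecules at ωB97M-V/def2-TZVP//B3LYP-D3(BJ)/def2-SVP in the gas phase on the substituted carbon at substituted nitrogen path, 19.2 kcal/mol, is higher than that on the substituted carbon at terminal nitrogen path, 17.3 kcal/mol. The blind forecast of 5.0 kcal/mol for the gap by which the substituted carbon at substituted nitrogen path would lie below the other, both barriers taken in electronic energy above the separated molecules at ωB97M-V/def2-TZVP//B3LYP-D3(BJ)/def2-SVP in the gas phase, came out 6.9 kcal/mol too large.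

I want the difference itself. The barrier in electronic energy above the separated molecules at ωB97M-V/def2-TZVP//B3LYP-D3(BJ)/def2-SVP in the gas phase of the substituted carbon at terminal nitrogen path lies 1.9 kcal/mol below that of the substituted carbon at substituted nitrogen path. I commit to the verdict: the substituted carbon at terminal nitrogen path is favoured over the substituted carbon at substituted nitrogen path, of the paths computed. The levels tried divide on this winner, and the verdict here is that of ωB97M-V/def2-TZVP. I check the level used for the geometries. The barrier in electronic energy above the separated molecules at B3LYP-D3(BJ)/def2-SVP in the gas phase on the substituted carbon at substituted nitrogen path, 12.2 kcal/mol, and that on the substituted carbon at terminal nitrogen path, 12.3 kcal/mol, are about the same. Next, the products. The reaction energy in electronic energy between the separate, relaxed molecules of the two sides at ωB97M-V/def2-TZVP//B3LYP-D3(BJ)/def2-SVP in the gas phase on the substituted carbon at substituted nitrogen path, -19.6 kcal/mol, and that on the substituted carbon at terminal nitrogen path, -19.6 kcal/mol, are about the same.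

Now the transition states. By bond order is meant the Wiberg bond order in the IAO basis, by charge the IAO charge, at B3LYP-D3(BJ)/def2-SVP. Where do they sit on the path? The transition state is early in both paths.

I take the two new bonds in turn. N7-C5 has made 47% of its change in bond order at the transition state of the substituted carbon at terminal nitrogen path, and N3-C2 has made 27% of its change in bond order. Then the rival pair. N7-C2 has made 24% of its change in bond order at the transition state of the substituted carbon at substituted nitrogen path, and N3-C5 has made 51% of its change in bond order. At the transition state of the substituted carbon at substituted nitrogen path, N3-C5 is further along than N7-C2.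

Now the charges at the two saddle points. I begin with the nitrogen that holds the ring. The charge on N7 at the transition state of the substituted carbon at terminal nitrogen path, -0.12 e, is more positive than that at the transition state of the substituted carbon at substituted nitrogen path, -0.15 e. Then the bare end of the chain. The charge on N3 at the transition state of the substituted carbon at terminal nitrogen path, -0.07 e, is more positive than that at the transition state of the substituted carbon at substituted nitrogen path, -0.12 e.

Does the charge on N3 go along with the barrier here?

In this pair the lower barrier in electronic energy above the separated molecules at ωB97M-V/def2-TZVP//B3LYP-D3(BJ)/def2-SVP in the gas phase goes with the less negative charge on N3 at the transition state.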